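Look first at the drawing, `C[C:1](C)=[N+:6]=[N-:4].C/[CH:7]=[CH:3]\C=O>>C[C:1]1(C)[N:6]=[N:4][C@H:7](C)[C@@H:3]1C=O`: C1 carries two methyl groups, C3 carries the aldehyde group and C7 carries one methyl group. N6 stands next to C1, and N4 sits at the end of that chain. Two bonds form, C1-C3 and N4-C7, and these close a five-membered ring of C1, N6, N4, C7 and C3. C1-N6 and C3-C7 each drop to a single bond. As drawn, from left to right, this step is a 1,3-dipolar cycloaddition of a diazo compound to an alkene.

The forecaster reasoned that the aldehyde group would lower the empty orbital of the alkene. The forecaster reasoned that the two methyl groups on C1 would raise the filled orbital of the diazo compound. That should leave a small orbital gap. The methyl groups on C1 and C7 were thought to push the barrier up slightly. The forecaster reasoned that two new sigma bonds would replace a carbon-carbon pi bond and the diazo pi system. That change was thought to make the step markedly downhill.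

To put a figure on the climb, a convention comes first. Unless something else is named, barriers are counted from the separated molecules and given in electronic energy, in the gas phase, at ωB97M-V/def2-TZVP//B3LYP-D3(BJ)/def2-SVP. For this step the calculation gives a 7.0 kcal/mol barrier at ωB97M-V/def2-TZVP//B3LYP-D3(BJ)/def2-SVP in the gas phase, in electronic energy, above the separated molecules. The blind forecast of 13.0 kcal/mol for the barrier in electronic energy above the separated molecules at ωB97M-V/def2-TZVP//B3LYP-D3(BJ)/def2-SVP in the gas phase lies 6.0 kcal/mol over the calculated value.

Now the kind of energy. Including zero-point energy, the figure becomes an 8.8 kcal/mol barrier at ωB97M-V/def2-TZVP//B3LYP-D3(BJ)/def2-SVP in the gas phase, in electronic energy with zero-point energy, above the separated molecules. Enthalpy brings a 7.8 kcal/mol barrier at ωB97M-V/def2-TZVP//B3LYP-D3(BJ)/def2-SVP in the gas phase, in enthalpy, above the separated molecules. Free energy comes to a 22.1 kcal/mol barrier at ωB97M-V/def2-TZVP//B3LYP-D3(BJ)/def2-SVP in the gas phase, in free energy (harmonic, 1 atm), above the separated molecules. The treatment of low modes after Grimme gives each vibration an entropy between that of a harmonic oscillator and that of a free rotor, the softer the vibration the closer to the rotor, while zero-point energy and enthalpy stay harmonic. With that treatment, and with the standard state changed as well, the calculation has a 20.5 kcal/mol barrier at ωB97M-V/def2-TZVP//B3LYP-D3(BJ)/def2-SVP in the gas phase, in free energy (low modes after Grimme, 1 M), above the separated molecules.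

Next, keep the structures and change the method. Keeping the structures of the saddle point and of the minima on both sides as B3LYP-D3(BJ)/def2-SVP gave them, the barrier in electronic energy above the separated molecules in the gas phase is 5.0 kcal/mol at B3LYP-D3(BJ)/def2-SVP, 5.4 kcal/mol at M06-2X/6-311+G(d,p), 5.1 kcal/mol at M06-2X/6-31G(d), 9.3 kcal/mol at ωB97X-D/def2-TZVP and 7.0 kcal/mol at ωB97M-V/def2-TZVP. Taken singly, from B3LYP-D3(BJ)/def2-SVP to ωB97X-D/def2-TZVP//B3LYP-D3(BJ)/def2-SVP the barrier, counted from the separated molecules, rises by 4.3 kcal/mol; both barriers are in electronic energy in the gas phase.

Solvent comes last. The barrier, counted from the separated molecules, moves by 0.3 kcal/mol on the way from the gas phase into the SMD (solvation model based on density) continuum model of acetonitrile, at B3LYP-D3(BJ)/def2-SVP, in electronic energy: the two values count as about the same.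

That leaves where the step leads. The step ends with a reaction energy of -40.3 kcal/mol at ωB97M-V/def2-TZVP//B3LYP-D3(BJ)/def2-SVP in the gas phase, in electronic energy, between the separate, relaxed molecules of the two sides. The blind forecast of -36.0 kcal/mol for the reaction energy in electronic energy between the separate, relaxed molecules of the two sides at ωB97M-V/def2-TZVP//B3LYP-D3(BJ)/def2-SVP in the gas phase lies 4.3 kcal/mol over the calculated value. The path shows a reaction energy of -33.2 kcal/mol at ωB97M-V/def2-TZVP//B3LYP-D3(BJ)/def2-SVP in the gas phase, in electronic energy, between the minima at the two ends of the path.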